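Start with the drawing, as you would at the board: `C/[CH:6]=[CH:9]/[CH:3]=[CH2:8].O=C1C=C(Br)C(=O)[CH:5]=[CH:1]1>>C[C@H:6]1[CH:9]=[CH:3][CH2:8][C@@H:1]2C(=O)C=C(Br)C(=O)[C@H:5]12`. What sits on the reacting atoms? On the diene, C6 carries a methyl group and C8 is a plain methylene end. On the other partner, C1 and C5 each carry one hydrogen and each stands next to a carbonyl carbon, and the bromine sits on the other carbon-carbon double bond of `O=C1[CH:1]=[CH:5]C(=O)C(Br)=C1`. Two bonds form, C8-C1 and C6-C5. C1-C5 drops to a single bond, C3-C9 rises to a double bond, and C8-C3 and C9-C6 drop to single bonds. The reacting atoms form a ring of six atoms at an exo transition state.

Now make the one change. The second diene is `[CH2:8]=[CH:3]/[CH:9]=[CH:6]/F`, with fluorine in place of the methyl group. The varied group sits directly on C6, an atom that takes on a new bond.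

What would you expect from the structures alone? The forecaster reasoned that the barrier would depend mainly on how well the diene gives up electron density to its partner as the bonds begin to form. It reasoned that a methyl group on the terminus would push electron density into the diene and engage the partner more readily. The forecaster thought that fluorine would pull electron density away and leave the diene a poorer partner than the methyl group would. The forecaster concluded that the methyl member should have the lower barrier and guessed a size for the gap.

The setting, unless another is named: electronic energy, ωB97M-V/def2-TZVP//B3LYP-D3(BJ)/def2-SVP, the gas phase; a barrier is measured from the separated molecules. The blind forecast that the methyl member would have the lower barrier holds: the barrier in electronic energy above the separated molecules at ωB97M-V/def2-TZVP//B3LYP-D3(BJ)/def2-SVP in the gas phase for the methyl member, 13.8 kcal/mol, is lower than that for the fluoro member, 16.5 kcal/mol. Now the size of the gap: the blind forecast of 2.0 kcal/mol for the gap by which the methyl member would lie below the other, both barriers taken in electronic energy above the separated molecules at ωB97M-V/def2-TZVP//B3LYP-D3(BJ)/def2-SVP in the gas phase, came out 0.7 kcal/mol too small, which counts as a hit. In the calculation, the barrier in electronic energy above the separated molecules at ωB97M-V/def2-TZVP//B3LYP-D3(BJ)/def2-SVP in the gas phase of the fluoro member lies 2.7 kcal/mol above that of the methyl member.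

Open up each transition state. The group stands on C6. The next bond to ask about is C6-C5. Here C6-C5 at the transition state of the fluoro member, 2.33 Å, is shorter than that bond at the transition state of the methyl member, 2.42 Å. Then the bond at the methylene end: C8-C1 at the transition state of the methyl member, 2.09 Å, is shorter than that bond at the transition state of the fluoro member, 2.18 Å. Now lay the two bonds of one member side by side. C6-C5 at the transition state of the methyl member, 2.42 Å, is longer than C8-C1, 2.09 Å, and C8-C1 at the transition state of the fluoro member, 2.18 Å, is shorter than C6-C5, 2.33 Å.

One definition for you: by bond order is meant the Wiberg bond order in the IAO basis, at B3LYP-D3(BJ)/def2-SVP. How far have the two forming bonds come? The mean share of their change in bond order that the two forming bonds have made at the transition state of the methyl member, 37%, and that at the transition state of the fluoro member, 34%, are about the same. Where does that put each transition state on the path? The transition state is early in both members. And how evenly do the two bonds change? The synchronicity at the transition state of the methyl member, 0.79, is smaller than that at the transition state of the fluoro member, 0.89.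

Where does the step end? The reaction energy in electronic energy between the separate, relaxed molecules of the two sides at ωB97M-V/def2-TZVP//B3LYP-D3(BJ)/def2-SVP in the gas phase for the fluoro member, -45.5 kcal/mol, is lower than that for the methyl member, -44.0 kcal/mol.

What do the barriers look like at the level that gave the geometries? The barrier in electronic energy above the separated molecules at B3LYP-D3(BJ)/def2-SVP in the gas phase for the fluoro member, 9.7 kcal/mol, is higher than that for the methyl member, 6.3 kcal/mol.

Does the C8-C1 distance at the transition state go along with the barrier here?

In this pair the lower barrier in electronic energy above the separated molecules at ωB97M-V/def2-TZVP//B3LYP-D3(BJ)/def2-SVP in the gas phase goes with the shorter C8-C1 distance at the transition state.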